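`C[N-:6][N+:2]#[C:8]C(F)(F)F.Clc1ccc(C[C:5]#[CH:7])cc1`

Two new bonds to make, C8-C5 and N6-C7, and the whole change on one line: `C[N-:6][N+:2]#[C:8]C(F)(F)F.Clc1ccc(C[C:5]#[CH:7])cc1>>C[n:6]1[n:2][c:8](C(F)(F)F)[c:5](Cc2ccc(Cl)cc2)[cH:7]1`. Reading the left side, `C[N-:6][N+:2]#[C:8]C(F)(F)F` is a chain of N6, N2 and C8, with a methyl group on N6, the trifluoromethyl group on C8, a formal minus on N6 and a formal plus on N2. The partner `[CH:7]#[C:5]Cc1ccc(Cl)cc1` brings the triple bond C5-C7, with C7 at the terminal end carrying its hydrogen and C5 carrying the methylene linked to the chlorophenyl ring. On the right, the two ends of the chain have joined the two ends of the triple bond, and the product is a five-membered ring.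

The step drawn here, read from left to right, is a 1,3-dipolar cycloaddition of a nitrile imine to an alkyne.

Note to self: "the barrier" of this one saddle point is several numbers. How high is it in plain electronic energy? Where does it go as the thermal terms come in, and what does the standard state do to it? What happens on the same geometries at other levels?

Baseline convention: unless something else is named, barriers are counted from the separated molecules and given in electronic energy, in the gas phase, at ωB97M-V/def2-TZVP//B3LYP-D3(BJ)/def2-SVP. In the calculation, this saddle point stands at a 7.2 kcal/mol barrier above the separated molecules, in electronic energy at ωB97M-V/def2-TZVP//B3LYP-D3(BJ)/def2-SVP in the gas phase.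

Now the kinds of energy, one at a time. With zero-point energy included, the saddle point has an 8.0 kcal/mol barrier above the separated molecules, in electronic energy with zero-point energy at ωB97M-V/def2-TZVP//B3LYP-D3(BJ)/def2-SVP in the gas phase. Enthalpy comes next, with a 7.6 kcal/mol barrier above the separated molecules, in enthalpy at ωB97M-V/def2-TZVP//B3LYP-D3(BJ)/def2-SVP in the gas phase. Free energy brings the next entry, a 22.6 kcal/mol barrier above the separated molecules, in free energy (harmonic, 1 atm) at ωB97M-V/def2-TZVP//B3LYP-D3(BJ)/def2-SVP in the gas phase. Treating the low modes after Grimme turns this into a 22.9 kcal/mol barrier above the separated molecules, in free energy (low modes after Grimme, 1 atm) at ωB97M-V/def2-TZVP//B3LYP-D3(BJ)/def2-SVP in the gas phase.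

The standard state of a free energy is the reference concentration of each dissolved species, the amount per volume at which its free energy is quoted. Moving to that reference gives a 20.7 kcal/mol barrier above the separated molecules, in free energy (harmonic, 1 M) at ωB97M-V/def2-TZVP//B3LYP-D3(BJ)/def2-SVP in the gas phase. The final entry, with both choices in place, is a 21.0 kcal/mol barrier above the separated molecules, in free energy (low modes after Grimme, 1 M) at ωB97M-V/def2-TZVP//B3LYP-D3(BJ)/def2-SVP in the gas phase.

Next, the same structures with the functional and basis set swapped: with the saddle point and the minima on both sides kept as optimised at B3LYP-D3(BJ)/def2-SVP, the barrier in electronic energy above the separated molecules in the gas phase comes to 2.2 kcal/mol at B3LYP-D3(BJ)/def2-SVP, 9.8 kcal/mol at B3LYP/6-31G(d), 6.4 kcal/mol at M06-2X/6-311+G(d,p), 9.3 kcal/mol at M06-2X/def2-TZVP and 7.2 kcal/mol at ωB97M-V/def2-TZVP. Each of the other levels also has its own shift to write down. For my later self, going from B3LYP-D3(BJ)/def2-SVP to B3LYP/6-31G(d)//B3LYP-D3(BJ)/def2-SVP, in electronic energy in the gas phase, raises the barrier, counted from the separated molecules, by 7.6 kcal/mol. Next, going from B3LYP-D3(BJ)/def2-SVP to M06-2X/6-311+G(d,p)//B3LYP-D3(BJ)/def2-SVP, in electronic energy in the gas phase, raises the barrier, counted from the separated molecules, by 4.2 kcal/mol. Then going from B3LYP-D3(BJ)/def2-SVP to M06-2X/def2-TZVP//B3LYP-D3(BJ)/def2-SVP, in electronic energy in the gas phase, raises the barrier, counted from the separated molecules, by 7.1 kcal/mol.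

Where does the path lead? The ring closure shows a reaction energy of -109.2 kcal/mol between the minima at the two ends of the path, in electronic energy at B3LYP-D3(BJ)/def2-SVP in the gas phase. The same closure shows a reaction energy of -112.1 kcal/mol between the minima at the two ends of the path, in electronic energy at ωB97M-V/def2-TZVP//B3LYP-D3(BJ)/def2-SVP in the gas phase.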